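Before anything is claimed about this step, what do the drawn structures settle on their own? The reaction as drawn is `CCOC(=O)[C@H:4]1[CH2:6][C:5](OC)=[N:8]1>>CCOC(=O)/[CH:4]=[N:8]\[C:5](OC)=[CH2:6]`. The reactant holds a four-membered ring. Its members are C4, C6, C5 and N8. C4 carries the ethyl ester group and one hydrogen, and it is a stereocentre. C5 carries the methoxy group and is double-bonded to N8. C6 is a methylene group lying between C4 and C5, and N8 bears no substituent. The ester group therefore sits directly on one end of the bond that is lost, and the methoxy group sits on the atom next to its other end.

The step drawn here, read from left to right, is a four-electron ring opening of a 1-azetine.

What does a comparison of the two sides require? The right-hand side is an open chain: C4 carries the ester group and is double-bonded to N8, N8 is single-bonded to C5, and C5 carries the methoxy group and is double-bonded to the methylene end C6. Reading across, C6-C4 breaks. C6-C5 rises to a double bond. N8-C4 rises to a double bond. C5-N8 drops to a single bond.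

That is all a drawing can supply, and a sceptic has to ask for the rest. How high is the barrier? Where on the path does the transition state lie? Do the bonds change together or one after the other? How does the energy of the end of the path compare with that of the start?

Any number needs its convention, and here the level is B3LYP-D3(BJ)/def2-SVP in the gas phase and the energies are given in electronic energy, unless something else is named; a barrier is counted from the minimum at the reactant end of the path. For the bonds, by bond order is meant the Wiberg bond order in the IAO basis.

The bond to look at is C6-C4, which ties the carbon bearing the ester group to the methylene carbon of the ring. In the calculation, at 5% of the stretch of the path in which the bonds change the electronic energy at B3LYP-D3(BJ)/def2-SVP in the gas phase is 11.1 kcal/mol above the minimum at the reactant end of the path, with C6-C4 at 1.71 Å (bond order 0.90).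

The next thing to establish is the height of the saddle point, since every other claim about the step is measured against it. The climb comes out as a 33.0 kcal/mol barrier in electronic energy above the minimum at the reactant end of the path at B3LYP-D3(BJ)/def2-SVP in the gas phase. Beside it stands a 37.9 kcal/mol barrier in electronic energy above the minimum at the reactant end of the path at ωB97M-V/def2-TZVP//B3LYP-D3(BJ)/def2-SVP in the gas phase.

Where does that saddle point sit? The transition state lies at 48% of the stretch of the path in which the bonds change. Judged by how far the bond changes have come, the transition state is central.

A position alone leaves the breaking bond unaccounted for, so where along the stretch does C6-C4 reach its midpoint? C6-C4 is half changed at 47% of the stretch of the path in which the bonds change.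

And the bonds as a group, do they change together or one after the other? Along the path the bonds change in one stage.

One more look is needed beyond the saddle point, at the same two atoms: what remains of the bond between C6 and C4 there, and where does the energy stand? At 76% of the stretch of the path in which the bonds change the electronic energy at B3LYP-D3(BJ)/def2-SVP in the gas phase is 24.4 kcal/mol above the minimum at the reactant end of the path, with C6-C4 at 2.45 Å (bond order 0.21). The point at 76% of that stretch is not the path's end: its energy stands 16.9 kcal/mol above the minimum at the product end of the path. The step has a reaction energy of 7.5 kcal/mol in electronic energy between the minima at the two ends of the path at B3LYP-D3(BJ)/def2-SVP in the gas phase.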